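Student: For `C[C@@:1]1(O)[CH2:3][C@H:2]1O>>C[C@H:1](O)/[CH:3]=[CH:2]/O`, which bonds have to be made and broken, and what does its barrier tell me about a next step of the same kind?

Tutor: C1-H3 has to form, while C3-H3 and C1-C2 have to break, and C3-C2 rises to a double bond. The steps classed with this one are steps that start from one molecule, taken from two public data sets and computed anew; they share one pattern of bonds with it: a carbon-hydrogen bond forms, a carbon-carbon bond breaks, a carbon-hydrogen bond breaks and a carbon-carbon single bond becomes a double bond. Membership goes by the changing bonds and by which of them share an atom, not by what else the molecule bears; the largest member has 10 non-hydrogen atoms.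

The reactant, `C[C@@:1]1(O)[CH2:3][C@H:2]1O`, is a cyclopropane: C1, C2 and C3 make up a three-membered ring. C1 bears a methyl group and a hydroxyl group, and it has no hydrogen of its own. C2 bears a hydroxyl group and one hydrogen. C3 is the methylene corner of the ring, and H3 is one of its two hydrogens. The two oxygen-bearing carbons, C1 and C2, are the pair joined by the ring bond that breaks, and C3 is the ring atom with no oxygen on it.

The product, `C[C@H:1](O)/[CH:3]=[CH:2]/O`, is an open chain of four carbons. C1 is now a carbon bearing the former H3 beside its methyl group and its hydroxyl group, with C3 as its one other neighbour. C3 bears one hydrogen, and C2 bears one hydrogen and a hydroxyl group, so the new double bond carries a hydroxyl group at C2, and the drawing has C1 and that hydroxyl group trans across it.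

The geometries come from B3LYP-D3(BJ)/def2-SVP; the barriers, electronic energies in the gas phase, count from the minimum at the reactant end of the path. -0.5 kcal/mol: by so much this step's barrier moves from B3LYP/def2-SVP, 74.7 kcal/mol, to B3LYP-D3(BJ)/def2-SVP, 74.2 kcal/mol. For that change the class's median is -0.2 kcal/mol over 309 steps computed alike; eight of ten lie between -0.6 kcal/mol and +0.3 kcal/mol; this step lies inside that span. A small median move, -0.2 kcal/mol: the allowance is what to mind; take the barrier at B3LYP/def2-SVP of a next step computed alike and add the median of its class; the barrier at B3LYP-D3(BJ)/def2-SVP should lie within 0.5 kcal/mol of that: of the steps counted, eight of ten or more bear that out. Taken as it is, this step's barrier at B3LYP/def2-SVP misses the one at B3LYP-D3(BJ)/def2-SVP by 0.5 kcal/mol; once the median is added the distance is 0.3 kcal/mol (the sum: 74.5 kcal/mol): within the allowance. This step is itself among the 309 steps counted.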